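Let us start with what the forecaster had in front of it, and what it lacked. It had the two drawn structures, `C=C(C(N)=O)/C(N)=C/O` and `C=C=C(N)[C@@H](O)C(N)=O`, the list of bonds that change, and the level and medium that were asked for. It had no energy, no length and no bond order from any calculation. We put the labelled reaction on the board so that we all use the same names: `C=[C:3]([C:5](N)=O)/[C:8](N)=[CH:2]/O>>C=[C:3]=[C:8](N)[C@@H:2](O)[C:5](N)=O`.

We read the drawing together. C5 is the carbon of the amide group, and in the reactant it sits on C3. C3 also carries the terminal methylene group and is joined to C8. C8 bears the amino group, and its other neighbour is C2, the carbon with the hydroxyl group. In the product the amide carbon stands on C2. So C5-C2 forms and C5-C3 breaks. C8-C3 rises to a double bond, and C8-C2 drops to a single bond. The hydroxyl group and the amino group stay where they are. The reacting atoms C5, C3, C8 and C2 close a ring of four atoms at the transition state.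

Now the reasoning from the structures alone. The forecaster pictured the amide carbon bridging both ends of the three-carbon unit in a compact arrangement of partial bonds. It reasoned that this arrangement would be costly to reach and would give up the conjugation of the amide with the diene. The forecaster judged the conjugated reactant to be the more stable end, and it expected the allene product to lie above it. The forecaster concluded that such a shift should have a high barrier. The forecaster inferred that the transition state should look like the product, that is, late. It expected the new bond to C2 to be rather short already, and it expected the breaking bond to C3 to be somewhat longer than that.

We turn to the calculation, and we begin with geometry, where the amide carbon hangs between its two partners. We take the old bond as our reference: the optimised reactant has C5-C3 at 1.51 Å at the reactant end of the path. At the saddle point we find C5-C3 at 1.70 Å at the transition state. On this distance, the forecast of 2.15 Å for C5-C3 came out 0.45 Å too long. The other partner is C2, and there the saddle point shows C5-C2 at 1.66 Å. The forecast of 2.00 Å for C5-C2 came out 0.34 Å too long. For scale on the far side, the product has C5-C2 at 1.54 Å at the product end of the path.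

Lengths are one way of asking how far each bond has come; bond orders are another. A word on definitions for everyone at the board: the charges are IAO charges and the bond orders are of Wiberg's kind, in the IAO basis, at B3LYP-D3(BJ)/def2-SVP. With that settled, C5-C2 stands at 83% of its change in bond order at the transition state, whereas C5-C3 stands at 29% of its change in bond order. Over both bonds, on average the two forming and breaking bonds stand at 56% of their change in bond order. As to where the saddle point lies along the path, the blind forecast that the transition state would be late does not hold: the saddle point is central.

What remains is the height of the climb. Our convention for energies is this: barriers are counted from the minimum at the reactant end of the path; unless something else is named they are given in electronic energy, in the gas phase, at M06-2X/def2-TZVP//B3LYP-D3(BJ)/def2-SVP. We look at the two ends of the path, and the step comes with a reaction energy in electronic energy between the minima at the two ends of the path at M06-2X/def2-TZVP//B3LYP-D3(BJ)/def2-SVP in the gas phase that comes to 13.9 kcal/mol. For the climb itself we ask how the functionals stand next to each other on one and the same geometry. In the calculation, the barrier in electronic energy above the minimum at the reactant end of the path in the gas phase, always with the saddle point and the minima on both sides as optimised at B3LYP-D3(BJ)/def2-SVP, comes to 69.0 kcal/mol at B3LYP-D3(BJ)/def2-SVP, 65.9 kcal/mol at ωB97M-V/def2-TZVP and 68.8 kcal/mol at M06-2X/def2-TZVP. Concerning that last figure, the blind forecast of 45.0 kcal/mol for the barrier in electronic energy above the minimum at the reactant end of the path at M06-2X/def2-TZVP//B3LYP-D3(BJ)/def2-SVP in the gas phase came out 23.8 kcal/mol too low.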